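`C[SiH:4](C)[CH2:6]/[CH:2]=[CH:1]/c1ccncc1`

Two bonds concern us at this board: Si4-C1 forms and Si4-C6 breaks, and the whole change is drawn as `C[SiH:4](C)[CH2:6]/[CH:2]=[CH:1]/c1ccncc1>>C[SiH:4](C)[C@H:1](c1ccncc1)[CH:2]=[CH2:6]`. Let us read the left side slowly. Si4 is a silicon atom that carries two methyl groups and one hydrogen, and it is bonded to the methylene carbon C6. C6 is bonded to C2, C2 is joined to C1 by a double bond, and C1 carries a six-membered ring with one nitrogen in it, attached through the ring carbon opposite that nitrogen. Now the right side. Si4 keeps its two methyl groups and its hydrogen, and it stands on C1, which also holds the ring and one hydrogen of its own. C6-C2 rises to a double bond, and C2-C1 drops to a single bond. Read from the drawings, Si4 changes its carbon partner from C6 to C1 across the three-carbon chain. The two methyl groups and the ring carry no labels, so we leave them aside and keep our eye on Si4, C6, C2 and C1.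

As drawn, from left to right, this step is a 1,3-silyl shift of an allylsilane.

We fix our conventions on the board: here the level is B3LYP-D3(BJ)/def2-SVP in the gas phase, energies are told in electronic energy and a barrier is measured from the minimum at the reactant end of the path, save where something else is named. For the bonds, by bond order is meant the Wiberg bond order in the IAO basis, by charge the IAO charge.

Our eye goes to Si4 and its two distances, to C6 and to C1. 3% into the stretch of the path in which the bonds change, the electronic energy at B3LYP-D3(BJ)/def2-SVP in the gas phase stands at 22.4 kcal/mol above the minimum at the reactant end of the path; Si4-C1 is 2.86 Å long (bond order 0.03), Si4-C6 is 1.95 Å long (0.76).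

Do the two bonds at Si4 change together or one after the other? Along the path Si4-C6 changes before Si4-C1. Two marks go on the board for Si4: Si4-C6 is half changed at 35% of the stretch of the path in which the bonds change, and Si4-C1 is half changed at 70% of that stretch.

Where does the transition state lie on the way of Si4 from C6 to C1? The transition state is reached at 55% of that stretch. How high is the climb that carries Si4 from C6 to C1? The climb comes out as a 46.6 kcal/mol barrier at B3LYP-D3(BJ)/def2-SVP in the gas phase, in electronic energy, above the minimum at the reactant end of the path. Beside it we write a 46.4 kcal/mol barrier at ωB97M-V/def2-TZVP//B3LYP-D3(BJ)/def2-SVP in the gas phase, in electronic energy, above the minimum at the reactant end of the path.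

Which of the two bonds at Si4 has come further at the transition state? At the transition state, Si4-C6 is further along than Si4-C1. We read Si4-C1 and Si4-C6 once more at this place on the path. 55% into the stretch of the path in which the bonds change, the electronic energy at B3LYP-D3(BJ)/def2-SVP in the gas phase stands at 46.6 kcal/mol above the minimum at the reactant end of the path; Si4-C1 is 2.39 Å long (bond order 0.22), Si4-C6 is 2.50 Å long (0.18).

The path goes on beyond the point at 55% of that stretch: the energy there is still 41.4 kcal/mol above the minimum at the product end of the path. The calculation gives a 5.2 kcal/mol reaction energy at B3LYP-D3(BJ)/def2-SVP in the gas phase, in electronic energy, between the minima at the two ends of the path.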